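Drawn as `C/[N:5]=[NH+:4]/[C-:9](C)O.[CH4:1]>>C[NH:5][NH:4][C:9](C)(O)[CH3:1]`, the step has C9-C1 and N5-H1 to make and C1-H1 to break. A carbon-carbon bond forms, a hydrogen-nitrogen bond forms, a carbon-hydrogen bond breaks and a nitrogen-nitrogen double bond becomes a single bond: this step and the other members of its class, steps that start from two molecules, taken from a public data set and computed anew, share this pattern of bonds. The class takes in which changing bonds share an atom and leaves out all else in a structure; in size the members go up to 9 non-hydrogen atoms.

One molecule, `C/[N:5]=[NH+:4]/[C-:9](C)O`, is a chain that runs from a methyl group through N5 and N4 to C9. N5 and N4 are joined by a double bond. N4 carries one hydrogen and a formal positive charge. C9, joined to N4 by a single bond, carries a formal negative charge, a methyl group and a hydroxyl group, and it bears no hydrogen. The two formal charges stand on neighbouring atoms, and the molecule as a whole is neutral. The other molecule, `[CH4:1]`, is methane: C1 with four hydrogens, one of which is H1. In the product, `C[NH:5][NH:4][C:9](C)([CH3:1])O`, the new bonds are C9-C1 and N5-H1. C9 now bears N4, the hydroxyl group and two methyl groups, one of them built on C1, and it has no formal charge. N5 now bears its methyl group, N4 and the former H1. N4 bears its hydrogen, N5 and C9, and it has no formal charge.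

One level throughout, B3LYP-D3(BJ)/def2-SVP, geometries and harmonic frequencies included; 298.15 K, ideal gases at 1 atm each; in this class two molecules meet at the saddle point; each barrier is taken from the separated molecules. To the electronic barrier are added the changes in zero-point energy and thermal enthalpy and the entropy term, which is minus the temperature times the change in entropy. This step's barrier is 30.5 kcal/mol in electronic energy and 40.2 kcal/mol in free energy: a correction of +9.7 kcal/mol. At the saddle point the two partners travel and tumble as one body; the free motion that is lost shows in the entropy term, +11.1 kcal/mol by itself. The class is counted over 36 steps: their median correction is +9.2 kcal/mol, and four in five of them fall between +8.4 kcal/mol and +10.7 kcal/mol; the step told here lies inside that range. A margin of 1.5 kcal/mol around the electronic barrier plus 9.2 kcal/mol took in at least four in five of these steps: keep it for a further step. This step's own sum, 39.7 kcal/mol, misses the computed 40.2 kcal/mol by 0.5 kcal/mol: inside the margin.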